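Which bonds change in the step `C[Si](C)(C)CC[C:2]#[CH:1].C[S:7][OH:8]>>C[Si](C)(C)CC[C:2](=[CH2:1])[S@@:7](C)=[O:8]`, and how is the barrier of this step corrected? The bonds to be made are C1-H8 and C2-S7, and the bond to be broken is O8-H8. The step drawn here, read from left to right, is a syn addition of a sulfenic acid to an alkyne over five centres, giving the vinyl sulfoxide. The alkyne is terminal: C1 bears one hydrogen and is joined by the triple bond to C2. C2 carries a chain of two methylene groups, and that chain ends in a trimethylsilyl group, whose silicon bears three methyl groups. The sulfenic acid has three heavy atoms: S7 bears a methyl group and O8, and O8 bears H8. Both molecules are neutral, and neither holds a ring. In the product, C1-C2 drops to a double bond. C1, the unsubstituted end, now bears two hydrogens, H8 among them, and C2, the end with the chain, now bears S7 as well. S7 now bears its methyl group, C2 and a doubly bonded O8, and it is drawn with a defined configuration. B3LYP-D3(BJ)/def2-SVP for energies, geometries and harmonic frequencies alike, ideal gases at 298.15 K and 1 atm each; in this class two molecules meet at the saddle point, and barriers count from the separated molecules. Three terms lead from the electronic barrier to the free energy of activation: zero-point energy, thermal enthalpy, and minus the temperature times the entropy, each as a change. In electronic energy the barrier is 6.7 kcal/mol, in free energy 17.1 kcal/mol: this step's correction comes to +10.4 kcal/mol. Two molecules become one unit at the saddle point, so free motion turns into vibration: the entropy term alone comes to +12.6 kcal/mol. With 338 of the class's steps counted the median correction is +10.7 kcal/mol; four in five range from +9.4 kcal/mol to +12.2 kcal/mol; the step told here lies inside that range. With 10.7 kcal/mol added, the electronic barrier met the barrier in free energy within 1.5 kcal/mol in at least four of five counted steps; the same serves for a further step of the class. Here: 6.7 kcal/mol plus 10.7 kcal/mol makes 17.4 kcal/mol, against 17.1 kcal/mol computed: 0.3 kcal/mol apart, inside the margin.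

How often such an estimate holds was counted on some computed cases of the class; for further cases it may hold less often.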